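`[CH2:2]=[NH+:7][CH2-:6].CC(C)(C)[CH:8]=[CH2:1]>>CC(C)(C)[C@H:8]1[CH2:6][NH:7][CH2:2][CH2:1]1`

`[CH2:2]=[NH+:7][CH2-:6].COC[CH:8]=[CH2:1]>>COC[C@H:8]1[CH2:6][NH:7][CH2:2][CH2:1]1`

The pair shown is made of two reactions of a single class: from left to right as drawn, a 1,3-dipolar cycloaddition of an azomethine ylide to an alkene each time.

The tert-butyl member and the methoxymethyl member have the same azomethine ylide on the left-hand side: C2 is double-bonded to N7, which bears a hydrogen and a formal positive charge, and N7 is joined to C6, which bears a formal negative charge. Its partner in each is a terminal alkene, with C1 as the methylene end and C8 as the substituted carbon. On the right-hand side of each stands one neutral molecule, a saturated five-membered ring of N7, C2, C1, C8 and C6. The right-hand side has two bonds that the left-hand side has not: C2-C1 and C6-C8. Gone are the double bonds C2-N7 and C1-C8; each stands as a single bond on the right-hand side. The one group changed is the group on C8: tert-butyl in the tert-butyl member, methoxymethyl in the methoxymethyl member. On both sides it sits on C8, an atom whose bonds change.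

At neither level is a structure relaxed again: reactants and products stand as optimised at B3LYP-D3(BJ)/def2-SVP; gas phase and electronic energy are common to the four reaction energies; lower means further towards the negative; at 1.0 kcal/mol or less apart, two reaction energies are too close to call; one definition serves both members: right-hand side less left-hand side, taken between the separate, relaxed molecules of the two sides.

Taken at B3LYP/def2-SVP, the reaction energy is -58.3 kcal/mol in the tert-butyl member's case and -61.4 kcal/mol in the methoxymethyl member's: a difference of 3.1 kcal/mol, and the methoxymethyl member lies lower.

The reaction energies at B3LYP-D3(BJ)/def2-SVP are -65.5 kcal/mol (the tert-butyl member) and -67.2 kcal/mol (the methoxymethyl member); the two differ by 1.7 kcal/mol, with the methoxymethyl member the lower.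

Run the methoxymethyl member's reaction forwards and the tert-butyl member's backwards, on paper: the energy of that exchange is the methoxymethyl member's reaction energy less the tert-butyl member's.

On going from B3LYP/def2-SVP to B3LYP-D3(BJ)/def2-SVP the reaction energy of the tert-butyl member shifts by -7.2 kcal/mol, the one of the methoxymethyl member by -5.8 kcal/mol; with its sign, the difference is -3.1 kcal/mol before and -1.7 kcal/mol after the change, 1.4 kcal/mol apart.

The count for this class covers 381 pairs built from 354 reactions: a reaction energy shifts by 7.8 kcal/mol in the median, a difference by 0.7 kcal/mol (sizes only); eight in ten differences change by 1.3 kcal/mol at most; for the 302 pairs that can be ranked at B3LYP/def2-SVP, the ranking at B3LYP-D3(BJ)/def2-SVP is the same in 269, reversed in 2 and too close to call in 31; that count includes this pair.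

For one more pair from the class, the difference at B3LYP/def2-SVP is kept as the estimate at B3LYP-D3(BJ)/def2-SVP, with 1.3 kcal/mol either way covering eight cases out of ten; the ranking is kept in 269 of 302 ranked pairs; the 0.7 kcal/mol of a difference compares with 7.8 kcal/mol for a reaction energy on its own: at least double; the accuracy of either level is not what these counts test.

For this pair the rule is off by 1.4 kcal/mol, a miss outside the 1.3 kcal/mol that covers eight pairs in ten; and the methoxymethyl member keeps the lower reaction energy from B3LYP/def2-SVP to B3LYP-D3(BJ)/def2-SVP.

How often such an estimate holds was counted on some computed cases of the class; for further cases it may hold less often.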